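`CC(=O)c1ccc([C@@H:7]([CH3:1])[O:3][CH:6]=[O:4])cc1>>CC(=O)c1ccc([CH:7]=[CH2:1])cc1.[O:3]=[CH:6][OH:4]`

`CC(C)C[C@H:7]([CH3:1])[O:3][CH:6]=[O:4]>>CC(C)C[CH:7]=[CH2:1].[O:3]=[CH:6][OH:4]`

The pair shown is made of two reactions of a single class: from left to right as drawn, an ester pyrolysis (syn elimination of an acid from a carboxylic or carbonic ester) each time.

Both reactions share the same working part: an ester of formic acid on a secondary carbon, C7, whose neighbour C1 is a methyl carbon carrying the hydrogen H1. On the left-hand side of each reaction stands one molecule, that ester. On the right-hand side stand two: an alkene and formic acid. The right-hand side has H1-O4 as a new bond, and it belongs to the formic acid. C1-C7 rises to a double bond in the alkene, and O3-C6 rises to a double bond in the acid. H1-C1 breaks, C7-O3 breaks, and C6-O4 drops to a single bond.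

The one group that changes is the group on C7: a 4-acetylphenyl group in the 4-acetylphenyl member, an isobutyl group in the isobutyl member. On both sides of each reaction it is attached directly to C7, an atom whose bonds change. In the 4-acetylphenyl member, the atom joined to C7 is a ring carbon, and the acetyl group stands at the para position of that ring. In the isobutyl member, the atom joined to C7 is a methylene carbon, which carries the branching carbon with its two methyl groups.

Either member's reaction energy is a difference between the separate, relaxed molecules of the two sides: right-hand side less left-hand side; structures are not part of the comparison: reactants and products are those of B3LYP-D3(BJ)/def2-SVP, and so are the harmonic frequencies; reaction energies are ranked with their signs, the more negative being the lower, and not ranked at 1.0 kcal/mol or less apart; what is compared throughout is the reaction energy at B3LYP-D3(BJ)/def2-SVP in the gas phase; free energy is meant at 298.15 K, with each molecule as an ideal gas at 1 atm; one molecule ends as two in both reactions: translation and rotation are gained at the cost of vibration, a gain of entropy that the free energy counts and the electronic energy does not.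

The 4-acetylphenyl member's reaction energy in electronic energy amounts to 18.9 kcal/mol, the isobutyl member's to 23.8 kcal/mol; the two differ by 4.9 kcal/mol, with the 4-acetylphenyl member the lower.

The 4-acetylphenyl member has a reaction energy of 5.0 kcal/mol in free energy, the isobutyl member one of 8.8 kcal/mol: a difference of 3.8 kcal/mol, and the 4-acetylphenyl member lies lower.

Run the isobutyl member's reaction forwards and the 4-acetylphenyl member's backwards, on paper: the energy of that exchange is the isobutyl member's reaction energy less the 4-acetylphenyl member's.

The shifts from electronic energy to free energy are -13.9 kcal/mol (the 4-acetylphenyl member) and -15.0 kcal/mol (the isobutyl member); with its sign, the difference is +4.9 kcal/mol before and +3.8 kcal/mol after the change, 1.1 kcal/mol apart.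

For 156 pairs from 168 reactions of the class, this change of the kind of energy shifts a reaction energy by 14.8 kcal/mol and the difference within a pair by 0.5 kcal/mol, median sizes; in eight pairs out of ten the difference changes by at most 1.0 kcal/mol; a lower member is named in electronic energy in 87 pairs; in free energy that member stays lower in 72, gives way in none, and the call is too close in 15; this pair is part of that count.

On a further pair from this class, the difference in electronic energy is kept as the estimate in free energy, with 1.0 kcal/mol either way covering eight cases out of ten; in 72 of the 87 ranked pairs the lower member stays the same; single reaction energies are shifted at least twice as much, 14.8 kcal/mol against 0.5 kcal/mol in the median; what is measured is the change of the kind of energy, not the error of the harmonic treatment.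

This pair: a change of 1.1 kcal/mol in the difference, outside the 1.0 kcal/mol that covers eight pairs in ten; in electronic energy as in free energy, the lower reaction energy belongs to the 4-acetylphenyl member.

How often such an estimate holds was counted on some computed cases of the class; for further cases it may hold less often.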